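`[H]/N=[C:3](/[NH:2][CH3:8])[N:9](C)O`

Notes to self on this one: as drawn, C3 carries three nitrogens, an imine nitrogen with its hydrogen, N2 with one hydrogen and the methyl carbon C8, and N9 with a methyl group and a hydroxyl group: `[H]/N=[C:3](/[NH:2][CH3:8])[N:9](C)O>>C[N:9](O)[CH3:8].N=[C:3]=[NH:2]`. A class here gathers steps in which the same bonds change; in this step a carbon-nitrogen bond forms, two carbon-nitrogen bonds break and a carbon-nitrogen single bond becomes a double bond; its fellow members are steps that start from one molecule, from a public data set, recomputed here. Of a structure only the changing bonds, and which of them have an atom in common, decide on membership; 10 non-hydrogen atoms is the largest member's size. The reactant is an open-chain, neutral molecule, and N9 is the one nitrogen of the three that bears oxygen. This single molecule splits into two neutral molecules. N2 and N9 both sit on C3, so the methyl group on C8 has a nitrogen on either side of that carbon to be bonded to. C8-N2 breaks and C8-N9 forms, which puts that methyl group on the other nitrogen. N9-C3 breaks too, and this takes N9 off C3 altogether, while N2-C3 rises to a double bond. At the saddle point the reacting atoms C8, N2, C3 and N9 form a ring of four atoms. New on the product side: N9 now bears two methyl groups beside its hydroxyl group, which makes that fragment dimethylhydroxylamine, and C3 now bears two double bonds to nitrogen, which makes the other fragment the parent carbodiimide, with N2 holding just its hydrogen and C3. Gas phase, electronic energies, barriers from the minimum at the reactant end of the path; the geometries come from B3LYP-D3(BJ)/def2-SVP. Between M06-2X/def2-TZVP and ωB97M-V/def2-TZVP this step's barrier moves by -1.7 kcal/mol: from 87.3 kcal/mol to 85.6 kcal/mol. In its class, 162 steps computed alike, the same change comes to -1.2 kcal/mol in the median and to between -1.9 kcal/mol and -0.5 kcal/mol in eight of ten: this step lies inside that span. With the median of the class added, the barrier at M06-2X/def2-TZVP met the one at ωB97M-V/def2-TZVP within 0.7 kcal/mol in eight of ten or more of the counted steps; the same sum and allowance serve for a next step computed alike. Left as it stands, this step's 87.3 kcal/mol at M06-2X/def2-TZVP lies 1.7 kcal/mol from its barrier at ωB97M-V/def2-TZVP; with the median added the sum reads 86.1 kcal/mol and misses by 0.5 kcal/mol: within the allowance. This step is one of the 162 steps counted.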